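Start with what is drawn. The nitrile oxide `C=C[C:3]#[N+:8][O-:9]` carries a vinyl group on C3, and C3 is joined to N8, which bears the oxide oxygen O9. The alkene partner `O=C/[CH:6]=[CH:5]/Cl` has an aldehyde group on C6 and a chlorine on C5. In the product `C=C[C:3]1=[N:8][O:9][C@H:5](Cl)[C@H:6]1C=O` these atoms sit in one ring. C3-C6 forms and O9-C5 forms, C6-C5 drops to a single bond, C3-N8 drops to a double bond, and the aldehyde and the chlorine end up on neighbouring ring carbons. At the saddle point the reacting atoms make a ring of five atoms, with the enal s-trans.

The forecaster reasoned that additions of a nitrile oxide to an alkene bearing an aldehyde group usually cost little in electronic energy. It expected the chlorine to push the barrier up somewhat, and it expected the same of the conjugation given up in both partners. For the reaction energy, the forecaster argued that trading two pi bonds for two sigma bonds and closing a ring should release a lot of energy. It thought that the conjugation given up in the enal and in the vinyl nitrile oxide would take part of that back.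

A word on conventions before any energy: what follows is electronic energy at ωB97M-V/def2-TZVP on geometries from B3LYP-D3(BJ)/def2-SVP in the gas phase wherever nothing else is named, with each barrier counted from the separated molecules. For this saddle point the calculation finds a barrier in electronic energy above the separated molecules at ωB97M-V/def2-TZVP//B3LYP-D3(BJ)/def2-SVP in the gas phase that comes to 11.9 kcal/mol. On the height of the climb, the blind forecast of 13.0 kcal/mol for the barrier in electronic energy above the separated molecules at ωB97M-V/def2-TZVP//B3LYP-D3(BJ)/def2-SVP in the gas phase lies 1.1 kcal/mol over the calculated value and counts as a hit. The product side comes out with a reaction energy in electronic energy between the separate, relaxed molecules of the two sides at ωB97M-V/def2-TZVP//B3LYP-D3(BJ)/def2-SVP in the gas phase that comes to -48.3 kcal/mol. The blind forecast of -42.0 kcal/mol for the reaction energy in electronic energy between the separate, relaxed molecules of the two sides at ωB97M-V/def2-TZVP//B3LYP-D3(BJ)/def2-SVP in the gas phase lies 6.3 kcal/mol over the calculated value.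

The same saddle point can be quoted in other kinds of energy. With vibrations at their lowest level counted in, going from electronic energy to electronic energy with zero-point energy at B3LYP-D3(BJ)/def2-SVP in the gas phase moves the barrier, counted from the separated molecules, by 1.0 kcal/mol, which counts as about the same. The enthalpy of activation is the heat content of the transition state minus that of the starting molecules, thermal terms included. Here going from electronic energy to enthalpy at B3LYP-D3(BJ)/def2-SVP in the gas phase moves the barrier, counted from the separated molecules, by 0.3 kcal/mol, which counts as about the same. For the free energy, going from electronic energy to free energy (harmonic, 1 atm) at B3LYP-D3(BJ)/def2-SVP in the gas phase raises the barrier, counted from the separated molecules, by 13.6 kcal/mol. Treating the low modes after Grimme and moving to the other standard state leaves a barrier in free energy (low modes after Grimme, 1 M) above the separated molecules at ωB97M-V/def2-TZVP//B3LYP-D3(BJ)/def2-SVP in the gas phase that comes to 24.1 kcal/mol.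

Next the method is varied on fixed geometries: with the saddle point and the minima on both sides kept as optimised at B3LYP-D3(BJ)/def2-SVP, the barrier in electronic energy above the separated molecules in the gas phase comes to 8.0 kcal/mol at B3LYP-D3(BJ)/def2-SVP, 11.1 kcal/mol at B3LYP-D3(BJ)/def2-TZVP, 15.1 kcal/mol at M06-2X/def2-TZVP and 11.9 kcal/mol at ωB97M-V/def2-TZVP. Last come two solvent models. For acetonitrile, going from the gas phase to the SMD (solvation model based on density) continuum model of acetonitrile at B3LYP-D3(BJ)/def2-SVP, in electronic energy, raises the barrier, counted from the separated molecules, by 2.2 kcal/mol. For toluene, going from the gas phase to the SMD (solvation model based on density) continuum model of toluene at B3LYP-D3(BJ)/def2-SVP, in electronic energy, raises the barrier, counted from the separated molecules, by 1.9 kcal/mol.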